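Question: for the step `Fc1cc(F)cc([C:1]#[N+:3][CH2-:8])c1.Fc1cc(F)cc([C:6]#[N:5])c1>>Fc1cc(F)cc([C:1]2=[N:3][CH2:8][N:5]=[C:6]2c2cc(F)cc(F)c2)c1`, which bonds change between which labelled atoms, and what barrier does the calculation give for it? Two bonds have to be made, C1-C6 and C8-N5. Nothing has to be broken outright: no atom leaves either molecule. In the nitrile, C6-N5 drops from a triple to a double bond. As drawn, from left to right, this step is a 1,3-dipolar cycloaddition of a nitrile ylide to a cyano group. The ylide `[CH2-:8][N+:3]#[C:1]c1cc(F)cc(F)c1` is a chain of three heavy atoms, C1, N3 and C8. C1 bears a phenyl ring with fluorine at both meta positions and is triple-bonded to N3, which carries the formal positive charge. N3 is singly bonded to C8, a methylene carbon with two hydrogens and the formal negative charge. The partner `[N:5]#[C:6]c1cc(F)cc(F)c1` has a phenyl ring with the fluorines likewise at both meta positions; C6 bears that ring and is triple-bonded to N5, a terminal nitrogen with no substituent. C1 and C8 are the two ends of the ylide's chain, and C6 and N5 are the two ends of the cyano group. The product `Fc1cc(F)cc([C:1]2=[N:3][CH2:8][N:5]=[C:6]2c2cc(F)cc(F)c2)c1` is neutral and holds a new ring of five atoms: C1, N3, C8, N5 and C6. In this ring C1 and C6 are neighbours, each with its fluorinated phenyl ring and a double bond to nitrogen, C1 to N3 and C6 to N5, and C8 is a methylene carbon between the two nitrogens. On geometries from B3LYP-D3(BJ)/def2-SVP throughout: electronic energies in the gas phase, with barriers from the separated molecules. 2.9 kcal/mol at B3LYP-D3(BJ)/def2-SVP, 5.8 kcal/mol at ωB97M-V/def2-TZVP: this step's barrier moves by +2.9 kcal/mol between the two. Its class, 34 steps computed alike, has a median of +2.5 kcal/mol for that change, with eight of ten from +1.9 kcal/mol to +3.0 kcal/mol: this step lies inside that span. On a next step computed alike the B3LYP-D3(BJ)/def2-SVP barrier and the class's median together estimate the barrier that ωB97M-V/def2-TZVP would give, allowance 0.6 kcal/mol: of the steps counted, eight of ten or more bear that out. By themselves this step's two barriers differ by 2.9 kcal/mol; the sum with the median, 5.4 kcal/mol, is 0.4 kcal/mol off, within the allowance. None of the 34 steps counted is this step.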